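One bond has to be made and one broken in this reaction, `C/[N:9]=[CH:5]/[CH:4]=[CH:6]\[O:1][C:7](=O)N1CCOCC1>>C[N:9](/[CH:5]=[CH:4]\[CH:6]=[O:1])[C:7](=O)N1CCOCC1`: N9-C7 forms and O1-C7 breaks. The step drawn here, read from left to right, is a 1,5-shift of an acyl group from oxygen to nitrogen. The starting molecule is an open chain of five atoms: N9 carries a methyl group and a double bond to C5, C5 has a single bond to C4, C4 a double bond to C6, and C6 a single bond to O1. C5, C4 and C6 each carry one hydrogen. O1 is the carbamate oxygen, joined to the carbonyl carbon C7, whose third neighbour is the nitrogen of a morpholine ring. Along the chain, N9-C5 drops to a single bond, C5-C4 rises to a double bond, C4-C6 drops to a single bond and C6-O1 rises to a double bond. The product is an aldehyde at C6, with O1 as its carbonyl oxygen. At the other end of the chain, N9 has three neighbours: the methyl carbon, C5 and C7. C7 stands between N9 and the morpholine nitrogen, which makes the product a urea. Every barrier is taken from the reactant at its lowest located minimum; no structure was relaxed in a solvent model: each such model acts on the gas-phase geometries as they are; all barriers rest on electronic energies from B3LYP-D3(BJ)/def2-SVP. For this step the calculation gives a barrier of 18.1 kcal/mol in the gas phase and of 17.8 kcal/mol in a conductor-like polarizable continuum model of toluene, a shift of -0.3 kcal/mol with the change of medium. Across the 155 steps counted in this class, the barrier shifts by a median of -0.9 kcal/mol, in eight of ten steps by -1.5 kcal/mol to -0.2 kcal/mol; this step belongs to those counted and lies within that span. As for a further step of this class, the class's rule gives that step's barrier in the conductor-like model of toluene as the one in the gas phase less 0.9 kcal/mol, the margin being 0.7 kcal/mol, the span's greatest distance from the median; the margin takes up the spread of the shift: how near a continuum model comes to a real solvent is another matter; at 0.7 kcal/mol the margin is over half of the median's 0.9 kcal/mol: the rule says which way the barrier shifts rather than how far. This step's barrier by the rule is 18.1 kcal/mol less 0.9 kcal/mol, which is 17.2 kcal/mol; in the conductor-like model of toluene the calculation finds 17.8 kcal/mol; the gap, 0.6 kcal/mol, lies inside the margin; had nothing been taken off, only 0.3 kcal/mol would lie between the two: this step is served better without the rule.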